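`[CH2:4]=[S+:5][O-:1].C[C:2](C)=[CH:3]c1cccnc1>>C[C:2]1(C)[CH2:4][S:5][O:1][C@@H:3]1c1cccnc1`

`[CH2:4]=[S+:5][O-:1].C[C:2](C)=[CH:3]C(F)(F)F>>C[C:2]1(C)[CH2:4][S:5][O:1][C@@H:3]1C(F)(F)F`

One class holds both reactions shown: taken from left to right as drawn, either one is a 1,3-dipolar cycloaddition of a sulfine (a thiocarbonyl oxide) to an alkene.

The one thing swapped between the two drawings is the group on C3: the 3-pyridyl group in the 3-pyridyl member, the trifluoromethyl group in the trifluoromethyl member. Two molecules stand on the left-hand side of each reaction. One of them is the sulfine, common to both members, with C4 doubly bonded to S5 and O1 singly bonded to S5; S5 carries a formal plus charge and O1 a formal minus charge. The other is the alkene, with two methyl groups on C2, the swapped group on C3 and a double bond between C2 and C3. One molecule stands on the right-hand side of each reaction: a ring of five atoms, running C2, C4, S5, O1, C3. In both reactions C4-C2 forms, O1-C3 forms, C4-S5 drops to a single bond and C2-C3 drops to a single bond. The formal charges on S5 and O1 are gone. The swapped group sits directly on C3, an atom whose bonds change: on the left-hand side C3 is an alkene carbon, and on the right-hand side it is a ring carbon bonded to O1.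

The level B3LYP-D3(BJ)/def2-SVP and the gas phase are common to the four reaction energies; either member's reaction energy is a difference between the separate, relaxed molecules of the two sides: right-hand side less left-hand side; neither kind of energy has structures of its own: structures and harmonic frequencies are those of B3LYP-D3(BJ)/def2-SVP; two reaction energies within 1.0 kcal/mol of each other are too close to call; otherwise the more negative one is named as the lower; the conditions behind a free energy are an ideal gas at 1 atm for each molecule, and 298.15 K; two molecules end as one in both reactions: translation and rotation are given up for vibration, a loss of entropy that the free energy counts and the electronic energy does not.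

In electronic energy, -43.8 kcal/mol is computed as the reaction energy of the 3-pyridyl member, -43.3 kcal/mol as that of the trifluoromethyl member; the two differ by 0.5 kcal/mol: too close to call.

The 3-pyridyl member has a reaction energy of -25.1 kcal/mol in free energy, the trifluoromethyl member one of -23.8 kcal/mol: the 3-pyridyl member is lower in reaction energy by 1.3 kcal/mol.

Subtracting the 3-pyridyl member's reaction energy from the trifluoromethyl member's gives the energy of a formal exchange: the trifluoromethyl member's reaction forwards, the 3-pyridyl member's backwards.

The shifts from electronic energy to free energy are +18.7 kcal/mol (the 3-pyridyl member) and +19.5 kcal/mol (the trifluoromethyl member); the difference was +0.5 kcal/mol and becomes +1.3 kcal/mol: a change of 0.8 kcal/mol.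

From 376 reactions of this class 480 pairs were formed and counted: by size, reaction energies shift by 18.6 kcal/mol in the median and differences change by 0.5 kcal/mol; eight in ten differences change by no more than 1.0 kcal/mol; for the 374 pairs that can be ranked in electronic energy, the ranking in free energy is the same in 337, reversed in none and too close to call in 37; this pair was itself counted.

Given a further pair from this class, the difference in electronic energy is kept as the estimate in free energy, with 1.0 kcal/mol either way covering eight cases out of ten; the ranking is kept in 337 of 374 ranked pairs; one reaction energy alone shifts by 18.6 kcal/mol in the median, at least double the 0.5 kcal/mol of a difference; the accuracy of the harmonic treatment is not what these counts test.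

Carried over unchanged, this pair's difference would be off by 0.8 kcal/mol, within the 1.0 kcal/mol allowed; no ranking can be given in electronic energy; in free energy the 3-pyridyl member is the lower.

How often such an estimate holds was counted on some computed cases of the class; for further cases it may hold less often.

A basis as small as def2-SVP describes oxidised sulfur poorly. On the same geometries the more reliable ωB97M-V/def2-TZVP gives electronic reaction energies of -36.0 kcal/mol for the 3-pyridyl member and -33.4 kcal/mol for the trifluoromethyl member. By those values the 3-pyridyl member has the lower reaction energy.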